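A: Start with what the forecaster could see. It had the two drawn structures, `[H]/[N:9]=[C:5](/[C:6]#[N:7])[O:8][CH:3]=O` and `O=[CH:3][N+:7]#[C:6][C+:5]([NH-:9])[O-:8]`, the bonds that change, and the level and medium of the calculation. It saw no energy, no length and no bond order.

B: And what do the structures alone say?

A: A formyl group moves. C3 is bonded to O8 in the reactant and to N7 in the product. C3-N7 forms and O8-C3 breaks. The atoms C3, O8, C5, C6 and N7 make a ring of five at the transition state. The reactant is drawn without formal charges. The product is drawn with a positive charge on N7 and on C5 and a negative charge on N9 and on O8.

B: How did the forecaster get from there to a barrier?

A: The forecaster reasoned that the lone pair of the nitrile nitrogen would lie along the axis of the cyano group. It expected that the cyano group would have to bend at C6 before N7 could reach C3. It also thought that a nitrile nitrogen should be a poor nucleophile. The forecaster concluded that both points would cost energy.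

B: And the product side?

A: The forecaster judged that a product with this much separated charge would lie high above the neutral reactant in the gas phase. It expected help from the imino group and from the formyl carbonyl, but it thought that neither would close the gap. The forecaster inferred that the step would be strongly uphill and that the transition state should therefore resemble the product. It expected the new bond to be close to its final length and the old one to be stretched.

B: Then the geometry. Where do the two bonds stand at the saddle point?

A: The calculation gives C3-N7 at 1.88 Å and O8-C3 at 2.23 Å at the transition state. For reference it gives O8-C3 at 1.37 Å at the reactant end of the path, and it gives C3-N7 at 1.41 Å at the product end of the path.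

B: Lengths are one yardstick. What about bond orders?

A: A word on terms: by bond order is meant the Wiberg bond order in the IAO basis, by charge the IAO charge, at B3LYP-D3(BJ)/def2-SVP. By that yardstick the calculation finds that C3-N7 has covered 39% of the way to its product bond order at the transition state, and that O8-C3 has covered 82% of the way to its product bond order.

B: That answers which of the two runs in front?

A: The calculation's statement is that at the transition state, O8-C3 is further along than C3-N7. On the shape of the whole path, along the path the bonds change in one stage.

B: Does the oxygen that is let go take up charge?

A: The calculation gives O8 with a charge of -0.33 e at the reactant end of the path and then O8 with a charge of -0.52 e at the transition state.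

B: Is the saddle point a proper one?

A: It has a single imaginary frequency of 410i cm-1.

B: Now the energies. What is the convention?

A: For everything that comes now, the level is ωB97M-V/def2-TZVP//B3LYP-D3(BJ)/def2-SVP in the gas phase and the energies are given in electronic energy, unless something else is named; a barrier is counted from the minimum at the reactant end of the path. The climb comes out as a 54.9 kcal/mol barrier in electronic energy above the minimum at the reactant end of the path at ωB97M-V/def2-TZVP//B3LYP-D3(BJ)/def2-SVP in the gas phase.

B: And the other end of the path?

A: The calculation gives a reaction energy of 42.7 kcal/mol in electronic energy between the minima at the two ends of the path at ωB97M-V/def2-TZVP//B3LYP-D3(BJ)/def2-SVP in the gas phase.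

B: Does the barrier depend on the functional?

A: In the calculation, the same saddle point gives a barrier in electronic energy above the minimum at the reactant end of the path in the gas phase of 55.9 kcal/mol at B3LYP-D3(BJ)/def2-SVP, 57.4 kcal/mol at M06-2X/def2-TZVP and 54.9 kcal/mol at ωB97M-V/def2-TZVP.

B: Then the guesses, one at a time. The barrier?

A: On the barrier, the blind forecast of 55.0 kcal/mol for the barrier in electronic energy above the minimum at the reactant end of the path at ωB97M-V/def2-TZVP//B3LYP-D3(BJ)/def2-SVP in the gas phase came out 0.1 kcal/mol too high, which counts as a hit.

B: The place of the transition state along the path?

A: On that, the blind forecast that the transition state would be late holds: this is a late transition state.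

B: The bond that forms?

A: For its length, the blind forecast of 1.65 Å for C3-N7 at the transition state came out 0.23 Å too short.

B: And the bond that breaks?

A: For that one, the forecast of 1.85 Å for O8-C3 came out 0.38 Å too short.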